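`COc1ccc(C2([S@H+:3][SiH2-:5])CC2)cc1>>COc1ccc(C2([S:3][SiH3:5])CC2)cc1`

`CC(C)(C)C1([S@@H+:3][SiH2-:5])CC1>>CC(C)(C)C1([S:3][SiH3:5])CC1`

As drawn, from left to right, either reaction is a shift of a hydrogen from sulfur to silicon in the Lewis adduct of a silylene with a single thiol molecule, the second half of the insertion into the S-H bond, computed in the gas phase.

The single change between the two structures is the group on the cyclopropane ring: a 4-methoxyphenyl group in the 4-methoxyphenyl member, a tert-butyl group in the tert-butyl member. Everything else in the drawings is the same. Each reactant has a three-membered carbon ring, and one ring carbon bears both that group and the sulfur. Sulfur S3 carries a hydrogen, H3, and a formal positive charge; it is bonded to silicon Si5, which has two further hydrogens and a formal negative charge. In both members H3 moves from sulfur to silicon: the S3-H3 bond breaks and the Si5-H3 bond forms. The changed group stands one atom away from S3: it is attached to the ring carbon bonded to S3, and that ring carbon keeps all its bonds. In the 4-methoxyphenyl member the attachment runs through a benzene ring carbon, with the methoxy group para to it; in the tert-butyl member it runs through a quaternary carbon bearing three methyl groups. In each product S3 holds the ring carbon and Si5, Si5 holds three hydrogens, the former H3 among them, and neither atom has a formal charge.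

A barrier means, for both members, the height above the reactant at its lowest located minimum; all barriers here are electronic energies from one level, B3LYP-D3(BJ)/def2-SVP; the geometries come from the gas phase for both media; two barriers that lie 1.0 kcal/mol or less apart count as too close to call.

For the 4-methoxyphenyl member the barrier in the gas phase is 15.9 kcal/mol, for the tert-butyl member it is 17.5 kcal/mol; between the two lies a gap of 1.6 kcal/mol, the 4-methoxyphenyl member being the lower.

In a conductor-like polarizable continuum model of acetonitrile the barrier is 19.7 kcal/mol for the 4-methoxyphenyl member and 21.0 kcal/mol for the tert-butyl member; between the two lies a gap of 1.3 kcal/mol, the 4-methoxyphenyl member being the lower.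

Between the gas phase and the conductor-like model of acetonitrile the two barriers move by +3.8 kcal/mol (the 4-methoxyphenyl member) and +3.5 kcal/mol (the tert-butyl member); the tert-butyl member's barrier less the 4-methoxyphenyl member's makes a gap of +1.6 kcal/mol before the change and of +1.3 kcal/mol after, a move of 0.3 kcal/mol.

Over 157 counted pairs, made of 136 reactions of this class, a single barrier moves by a median of 3.7 kcal/mol, the gap of a pair by a median of 0.5 kcal/mol, signs left aside; eight of ten gaps stay within 0.9 kcal/mol; taken over the 58 pairs whose gap is called in the gas phase: the same order in the conductor-like model of acetonitrile in 37, the other order in none, too close to call in 21; this pair is one of those counted.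

If a further pair of this class is in question, the gap in the gas phase stands for the gap in the conductor-like model of acetonitrile, give or take 0.9 kcal/mol in eight cases of ten; a single barrier is another matter: its median move, 3.7 kcal/mol, is at least twice the gap's, 0.5 kcal/mol; these numbers are on the change of medium alone, not on how true the continuum model is.

The gap of this pair moves by 0.3 kcal/mol, which lies within the 0.9 kcal/mol that covers eight cases of ten; the 4-methoxyphenyl member has the lower barrier in the gas phase and in the conductor-like model of acetonitrile alike: the order holds.

How often such an estimate holds was counted on some computed cases of the class; for further cases it may hold less often.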